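The bonds to be made in `Fc1ccc([N:5]=[N+:1]=[N-:4])cc1.c1cncc(C[C:9]#[CH:8])c1>>Fc1ccc(-[n:5]2[n:1][n:4][c:9](Cc3cccnc3)[cH:8]2)cc1` are N5-C8 and N4-C9, and the drawing marks none for breaking. N5 is the azide nitrogen that carries the fluorinated benzene ring, N4 is the terminal nitrogen of the azide, and N1 stands between them. On the alkyne, C8 is the terminal carbon with its hydrogen, and C9 carries the methylene group that leads to the pyridine ring. The new bonds tie N5 to C8 and N4 to C9. N1-N4 and C8-C9 stay in the product as links between the same atoms. The product holds a five-membered ring of three nitrogens and two carbons. As drawn, from left to right, this step is a 1,3-dipolar cycloaddition of an azide to an alkyne.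

One set of structures underlies everything that comes next: the saddle point and the minima on both sides were optimised at B3LYP-D3(BJ)/def2-SVP, and each other level is a single point on those structures. This discussion concerns that one saddle point and passes no judgement between the levels. How high does the saddle point stand above the two molecules at each level? How far apart do the levels place it? And what reaction energy does each level assign to the step?

Unless something else is named, barriers are counted from the separated molecules and given in electronic energy, in the gas phase, at B3LYP-D3(BJ)/def2-SVP. The level of the optimisation itself assigns the step a barrier of 14.5 kcal/mol at B3LYP-D3(BJ)/def2-SVP in the gas phase, in electronic energy, above the separated molecules. The first single point on those structures yields a barrier of 18.3 kcal/mol at B3LYP/6-31G(d)//B3LYP-D3(BJ)/def2-SVP in the gas phase, in electronic energy, above the separated molecules. Next comes a barrier of 17.7 kcal/mol at B3LYP-D3(BJ)/def2-TZVP//B3LYP-D3(BJ)/def2-SVP in the gas phase, in electronic energy, above the separated molecules. The remaining single point yields a barrier of 22.2 kcal/mol at ωB97X-D/def2-TZVP//B3LYP-D3(BJ)/def2-SVP in the gas phase, in electronic energy, above the separated molecules.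

Now the reaction energies, taken in the same sequence of levels. The level of the optimisation assigns the step a reaction energy of -72.6 kcal/mol at B3LYP-D3(BJ)/def2-SVP in the gas phase, in electronic energy, between the separate, relaxed molecules of the two sides. The first single point yields a reaction energy of -68.5 kcal/mol at B3LYP/6-31G(d)//B3LYP-D3(BJ)/def2-SVP in the gas phase, in electronic energy, between the separate, relaxed molecules of the two sides. Next stands a reaction energy of -65.1 kcal/mol at B3LYP-D3(BJ)/def2-TZVP//B3LYP-D3(BJ)/def2-SVP in the gas phase, in electronic energy, between the separate, relaxed molecules of the two sides. The remaining single point closes the series with a reaction energy of -71.9 kcal/mol at ωB97X-D/def2-TZVP//B3LYP-D3(BJ)/def2-SVP in the gas phase, in electronic energy, between the separate, relaxed molecules of the two sides.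

What remains is the barrier at each single point, set against the level of the optimisation. For the first single point, from B3LYP-D3(BJ)/def2-SVP to B3LYP/6-31G(d)//B3LYP-D3(BJ)/def2-SVP the barrier, counted from the separated molecules, rises by 3.8 kcal/mol; both barriers are in electronic energy in the gas phase. For the second, from B3LYP-D3(BJ)/def2-SVP to B3LYP-D3(BJ)/def2-TZVP//B3LYP-D3(BJ)/def2-SVP the barrier, counted from the separated molecules, rises by 3.2 kcal/mol; both barriers are in electronic energy in the gas phase. And for the third, from B3LYP-D3(BJ)/def2-SVP to ωB97X-D/def2-TZVP//B3LYP-D3(BJ)/def2-SVP the barrier, counted from the separated molecules, rises by 7.7 kcal/mol; both barriers are in electronic energy in the gas phase.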